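`CCOC(=O)/[CH:1]=[CH:5]/[CH2:8][O:9][C:4](SC)=[S:3]`

Six atoms make up the ring in which the bonds change: S3, C4, O9, C8, C5 and C1. Here is the step as drawn: `CCOC(=O)/[CH:1]=[CH:5]/[CH2:8][O:9][C:4](SC)=[S:3]>>CCOC(=O)[C@H:1]([CH:5]=[CH2:8])[S:3][C:4](SC)=[O:9]`. The ester group stands on C1, and a methylthio group stays on C4 on both sides. As drawn, from left to right, this step is a [3,3] rearrangement of an O-allylic thiono compound to the S-allylic thiolo compound, drawn as one step.

Compare the two sides atom by atom. S3-C1 forms and O9-C8 breaks. Around the ring, C4-O9 rises to a double bond, S3-C4 drops to a single bond, C8-C5 rises to a double bond and C5-C1 drops to a single bond. So the carbon-carbon double bond has moved one place along the chain, and the sulfur and the oxygen have swapped roles on C4. In the calculation, the six atoms lie in a boat at the saddle point.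

How high is the pass between the two sides? Does that figure stay put when the same structures are scored another way? And where does the product end up relative to the start?

An energy needs a footing first: the setting, unless another is named: electronic energy, ωB97M-V/def2-TZVP//B3LYP-D3(BJ)/def2-SVP, the gas phase, with a barrier measured from the reactant at its lowest located minimum. On that footing, the step has to clear a 32.5 kcal/mol barrier in electronic energy above the reactant at its lowest located minimum at ωB97M-V/def2-TZVP//B3LYP-D3(BJ)/def2-SVP in the gas phase.

A chemist reading this wants to see the same geometries scored with other methods. In the calculation, the barrier in electronic energy above the reactant at its lowest located minimum in the gas phase, always with the saddle point and the minima on both sides as optimised at B3LYP-D3(BJ)/def2-SVP, comes to 25.9 kcal/mol at B3LYP-D3(BJ)/def2-SVP, 25.3 kcal/mol at B3LYP-D3(BJ)/def2-TZVP, 31.8 kcal/mol at ωB97X-D/6-311+G(d,p), 34.0 kcal/mol at ωB97X-D/def2-SVP and 32.5 kcal/mol at ωB97M-V/def2-TZVP.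

Now take each one against the method that built the geometries. Start with the change that touches only the basis set. Set against B3LYP-D3(BJ)/def2-SVP, B3LYP-D3(BJ)/def2-TZVP//B3LYP-D3(BJ)/def2-SVP moves the barrier, counted from the reactant at its lowest located minimum, by 0.6 kcal/mol: the two values count as about the same; both barriers are in electronic energy in the gas phase. Next, a switch of functional. Set against B3LYP-D3(BJ)/def2-SVP, ωB97X-D/6-311+G(d,p)//B3LYP-D3(BJ)/def2-SVP raises the barrier, counted from the reactant at its lowest located minimum, by 5.9 kcal/mol; both barriers are in electronic energy in the gas phase. That functional with its second basis set makes the third comparison. Set against B3LYP-D3(BJ)/def2-SVP, ωB97X-D/def2-SVP//B3LYP-D3(BJ)/def2-SVP raises the barrier, counted from the reactant at its lowest located minimum, by 8.1 kcal/mol; both barriers are in electronic energy in the gas phase.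

Last comes the surrounding medium. Going from the gas phase to a conductor-like polarizable continuum model of toluene at B3LYP-D3(BJ)/def2-SVP, in electronic energy, moves the barrier, counted from the reactant at its lowest located minimum, by 0.4 kcal/mol: the two values count as about the same. A second treatment comes next. Going from the gas phase to the SMD (solvation model based on density) continuum model of toluene at B3LYP-D3(BJ)/def2-SVP, in electronic energy, moves the barrier, counted from the reactant at its lowest located minimum, by 0.0 kcal/mol: the two values count as about the same. Then the other solvent, with the same two models. Going from the gas phase to a conductor-like polarizable continuum model of acetonitrile at B3LYP-D3(BJ)/def2-SVP, in electronic energy, moves the barrier, counted from the reactant at its lowest located minimum, by 0.8 kcal/mol: the two values count as about the same. Going from the gas phase to the SMD (solvation model based on density) continuum model of acetonitrile at B3LYP-D3(BJ)/def2-SVP, in electronic energy, moves the barrier, counted from the reactant at its lowest located minimum, by 0.7 kcal/mol: the two values count as about the same.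

That leaves the place where the step leads. The path shows a reaction energy of -6.1 kcal/mol in electronic energy between the minima at the two ends of the path at B3LYP-D3(BJ)/def2-SVP in the gas phase. The step has a reaction energy of -7.4 kcal/mol in electronic energy between the minima at the two ends of the path at ωB97M-V/def2-TZVP//B3LYP-D3(BJ)/def2-SVP in the gas phase.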